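The bonds to make and break in this step can be read off `c1(S(=O)(=O)Nc2[c:2]c(OC[CH:9]=[CH2:6])c(cc2)C)ccc(cc1)-c1ccccc1>>c1cc(ccc1-c1ccccc1)S(=O)(Nc1ccc(c2[c:2]1[C@H:9]([CH2:6])CO2)C)=O`. C9-C2 forms, and C6-C9 becomes a single bond. As drawn, no bond breaks outright.

In kind, the step is a five-membered ring closure by an aryl radical on an allyl group.

Now the neighbours of the reacting atoms. C2 is the ring carbon that carries the open valence and no hydrogen. The ring carbon on one side of it bears the sulfonamide nitrogen, and the ring carbon on the other side bears the ether oxygen. C9 is the inner carbon of the allyl double bond, joined to the methylene group next to that oxygen. C6 is the terminal methylene carbon, and in the product the open valence sits there.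

Those drawings leave several questions open. How far apart are C2 and C9 at the saddle? What has happened to the double bond there? How high is the climb, and where does the step finish?

The double bond of the allyl group comes with C6-C9 measuring 1.32 Å at the start of the path. The computed saddle structure has C9-C2 measuring 2.33 Å at the saddle, next to C6-C9 measuring 1.34 Å in the transition state. The closed structure shows C9-C2 measuring 1.51 Å at the product end of the path, beside C6-C9 of length 1.49 Å at the product end of the path.

Now the energies: barriers count from the minimum at the start of the path, in gas-phase free energy (1 atm, 298 K, low modes after Grimme). The coordinates and energies rest on a neural network potential named OrbMol v2. For this ring closure, the calculation finds a barrier of 3.9 kcal/mol. The same step carries a -33.6 kcal/mol reaction energy from one end of the path to the other. A single initial conformer stands behind the barrier. The potential approximates ωB97M-V with def2-TZVPD.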